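The question is which bonds change in this step, between which labelled atoms, and what each reacting atom bears in the product. On the left of `COC[C:2]1=[CH:3][CH:9]=[CH:8][C@@:6]1(C)[C:5](=O)OC>>COC[C:2]1=[C:6](C)[C@H:8]([C:5](=O)OC)[CH:9]=[CH:3]1`, C6 bears a methyl group and an ester group whose carbonyl carbon is C5, and its ring neighbours are C2, which bears a methoxymethyl group, and C8, which bears one hydrogen. The step drawn here, read from left to right, is a [1,5]-sigmatropic shift of an acyl group around a cyclopentadiene ring.

The ring of the reactant has five members: C2, C3, C9, C8 and C6. Its two double bonds are C3-C2 and C8-C9, and a single bond joins C3 to C9. C3 and C9 each bear one hydrogen and no other group. C6 has four single bonds to four different groups, and it is the stereocentre of the reactant.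

Two bonds to the ester carbon change: C5-C6 breaks and C5-C8 forms in the same step. C6 and C8 are ring neighbours, so the ester group passes to the adjacent ring carbon, and the ring bond between those two atoms is single on both sides as drawn. The ester group itself stays intact. The ring's double bonds change places in the same step: C8-C9 drops to a single bond, C3-C2 drops to a single bond, C6-C2 rises to a double bond and C9-C3 rises to a double bond.

In the product `COC[C:2]1=[C:6](C)[C@H:8]([C:5](=O)OC)[CH:9]=[CH:3]1`, C8 bears the ester group beside its hydrogen and is the new stereocentre, while C6 bears the methyl group alone and is a carbon of a double bond.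

Geometries from B3LYP-D3(BJ)/def2-SVP; on them electronic energies in the gas phase, barriers from the reactant at its lowest located minimum. Between M06-2X/def2-TZVP and ωB97M-V/def2-TZVP this step's barrier moves by +1.6 kcal/mol: from 30.0 kcal/mol to 31.6 kcal/mol. That move has a median of +1.6 kcal/mol in its class (136 steps computed alike) and runs from +1.2 kcal/mol to +1.9 kcal/mol in eight of ten: this step lies inside that span. A next step of this class computed alike: its barrier at M06-2X/def2-TZVP plus the class's median, give or take 0.4 kcal/mol, is what to expect at ωB97M-V/def2-TZVP: it held in eight of ten or more of these steps. For this step too the sum came within the allowance: 31.6 kcal/mol, 0.0 kcal/mol from its barrier at ωB97M-V/def2-TZVP; taken as it is, the barrier at M06-2X/def2-TZVP misses that at ωB97M-V/def2-TZVP by 1.6 kcal/mol; this step is itself among the 136 steps counted.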